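A glance goes straight to the two ends of this chain: `C[Si:9](C)(C)[O:3]/[CH:4]=[CH:5]\[CH:7]=[N:6]\c1ccoc1>>C[Si:9](C)(C)[N:6](c1ccoc1)/[CH:7]=[CH:5]\[CH:4]=[O:3]`. The forecaster thought that the trimethylsilyl group would move from O3 to N6 across the chain, and that the carbon skeleton would only shift its double bonds.

The drawing gives the details. On the left, O3 carries the silicon and is joined to C4, with a double bond from C4 to C5, a single bond from C5 to C7 and a double bond from C7 to N6, which bears the furan ring. On the right, N6 carries both the silicon and the furan ring, and O3 ends the chain as an aldehyde oxygen. N6-Si9 forms and O3-Si9 breaks. In the same step C7-C5 rises to a double bond and C4-O3 rises to a double bond, while N6-C7 drops to a single bond and C5-C4 drops to a single bond. The step drawn here, read from left to right, is a 1,5-shift of a silyl group from oxygen to nitrogen.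

The forecaster pictured silicon bridging O3 and N6 in a cyclic arrangement. It reasoned that the price of the step would lie in stretching the strong silicon-oxygen bond and in bringing the two ends of the chain close. It thought that a nitrogen carrying the furan ring would add to that price as a reluctant partner for silicon. The forecaster concluded that these costs would fix the height of the barrier. It reasoned that silicon would bind nitrogen less strongly than oxygen, and that the carbonyl gained in exchange for the imine would largely offset that loss. The forecaster inferred that the two sides should lie close in energy. The transition state should then be neither markedly early nor markedly late, with silicon roughly midway between the two atoms. Both bonds to silicon should be stretched, and the one to O3 should be slightly longer than the one to N6.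

Now for the calculation. The level is ωB97M-V/def2-TZVP//B3LYP-D3(BJ)/def2-SVP in the gas phase and the energies are given in electronic energy, unless something else is named; a barrier is counted from the reactant at its lowest located minimum. Keeping the structures of the saddle point and of the minima on both sides as B3LYP-D3(BJ)/def2-SVP gave them, the barrier in electronic energy above the reactant at its lowest located minimum in the gas phase is 12.3 kcal/mol at B3LYP-D3(BJ)/def2-SVP, 12.4 kcal/mol at B3LYP-D3(BJ)/6-31G(d), 10.3 kcal/mol at PBE0-D3(BJ)/def2-SVP, 14.5 kcal/mol at ωB97X-D/def2-TZVP and 12.6 kcal/mol at ωB97M-V/def2-TZVP. The blind forecast of 27.0 kcal/mol for the barrier in electronic energy above the reactant at its lowest located minimum at ωB97M-V/def2-TZVP//B3LYP-D3(BJ)/def2-SVP in the gas phase was 14.4 kcal/mol too high.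

Next come the continuum solvents. Going from the gas phase to the SMD (solvation model based on density) continuum model of acetonitrile at B3LYP-D3(BJ)/def2-SVP, in electronic energy, moves the barrier, counted from the reactant at its lowest located minimum, by 0.6 kcal/mol, which counts as about the same. For the second solvent, going from the gas phase to the SMD (solvation model based on density) continuum model of toluene at B3LYP-D3(BJ)/def2-SVP, in electronic energy, moves the barrier, counted from the reactant at its lowest located minimum, by 0.4 kcal/mol, which counts as about the same. Between the two sides of the step stands a reaction energy in electronic energy between the separate, relaxed molecules of the two sides at ωB97M-V/def2-TZVP//B3LYP-D3(BJ)/def2-SVP in the gas phase that comes to 3.7 kcal/mol.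

The geometry is the next thing a chemist would look at. The saddle point has a single imaginary frequency of 113i cm-1. Toward the product, the path runs to an N6-Si9 distance of 1.84 Å at the product end of the path, and the optimised transition state carries an N6-Si9 distance of 2.11 Å at the transition state. The forecast of 2.08 Å for N6-Si9 was 0.03 Å too short, which counts as a hit.

The bond that silicon gives up starts with an O3-Si9 distance of 1.72 Å at the reactant end of the path, and the optimised transition state carries an O3-Si9 distance of 1.90 Å at the transition state. The forecast of 2.12 Å for O3-Si9 was 0.22 Å too long.

How far has each bond come at that point? Charges are IAO charges and bond orders are Wiberg bond orders in the IAO basis, at B3LYP-D3(BJ)/def2-SVP. The two bonds to silicon appear as N6-Si9 with a bond order of 0.45 at the transition state and O3-Si9 with a bond order of 0.47. Along the chain, the calculation has C7-C5 with a bond order of 1.31, C4-O3 with a bond order of 1.37 and N6-C7 with a bond order of 1.54, and the remaining chain bond is C5-C4 with a bond order of 1.45. Silicon itself moves from a charge of 1.29 e on Si9 at the reactant end of the path to a charge of 1.20 e on Si9 at the transition state. In the motion across the saddle point, N6-Si9 makes up 71% of the stretching of the two forming and breaking bonds in the imaginary mode, and O3-Si9 makes up 29% of the stretching of the two forming and breaking bonds in the imaginary mode. N6-Si9 has made 60% of its change in bond order at the transition state, and O3-Si9 has made 35% of its change in bond order. The two forming and breaking bonds have made 48% of their change in bond order on average. The blind forecast that the transition state would be central holds: the saddle point is central.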